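Let us begin with what stands on the board, before anything else. On the left we have `[CH:4]#[N+:6][CH2-:7]`, and on the right `C[C:5](CC#N)=[CH2:1]`. In the first molecule C4 carries one hydrogen and is triply bonded to N6, which bears the formal positive charge. C7 is a methylene end with the formal negative charge. In the second molecule C5 bears a methyl group and a cyanomethyl group, and C1, at the other end of the double bond, is a bare methylene. The cyano group stands one carbon away from that double bond.

We can pair these ends in two ways. Path 1 is `[CH:4]#[N+:6][CH2-:7].C[C:5](CC#N)=[CH2:1]>>C[C@@:5]1(CC#N)[CH2:7][N:6]=[CH:4][CH2:1]1`. Here C4-C1 forms and C7-C5 forms. Path 2 is `[CH:4]#[N+:6][CH2-:7].C[C:5](CC#N)=[CH2:1]>>C[C@@:5]1(CC#N)[CH:4]=[N:6][CH2:7][CH2:1]1`. Here C4-C5 forms and C7-C1 forms. In both, C1-C5 drops to a single bond. Each product is a five-membered ring holding one carbon-nitrogen double bond: `C[C@:5]1(CC#N)[CH2:1][CH:4]=[N:6][CH2:7]1` on path 1 and `C[C@@:5]1(CC#N)[CH:4]=[N:6][CH2:7][CH2:1]1` on path 2. On path 1 the quaternary C5 ends up with the two ring methylenes C1 and C7 as neighbours. On path 2 it sits between the imine carbon C4 and the ring methylene C1.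

What might one make of this fork from the structures alone? The forecaster reasoned that the cyano group would act only inductively. It reasoned that C1 would carry the larger orbital coefficient and would be the open end of the alkene. The forecaster thought that on path 2 C7 would attack that open carbon, but was probably mistaken in taking C7 for the nucleophilic end, which in the usual picture of this nitrile ylide is C4. It reasoned that the slim carbon C4 would suit the substituted C5 better than C7 could. On those premises, the forecaster argued that the electronic match and the approach of the partners should point the same way. The forecaster expected that path 2 would have the lower barrier. It reasoned that a weakly polarised alkene and two small ylide ends should keep the two barriers close.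

Before we write energies on the board, we fix our terms: the level is ωB97M-V/def2-TZVP//B3LYP-D3(BJ)/def2-SVP in the gas phase, the energies are given in electronic energy and a barrier is counted from the separated molecules, unless something else is named. Turning to the barriers, the blind forecast that path 2 would have the lower barrier holds: the barrier in electronic energy above the separated molecules at ωB97M-V/def2-TZVP//B3LYP-D3(BJ)/def2-SVP in the gas phase on path 1, 9.7 kcal/mol, is higher than that on path 2, 7.2 kcal/mol. The blind forecast of 1.5 kcal/mol for the gap by which path 2 would lie below the other, both barriers taken in electronic energy above the separated molecules at ωB97M-V/def2-TZVP//B3LYP-D3(BJ)/def2-SVP in the gas phase, came out 1.0 kcal/mol too small, which counts as a hit.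

Let us put the two paths side by side once more: the barrier in electronic energy above the separated molecules at ωB97M-V/def2-TZVP//B3LYP-D3(BJ)/def2-SVP in the gas phase of path 2 lies 2.5 kcal/mol below that of path 1. Of the two, path 2 is favoured over path 1, of the paths computed.

What do the two saddle points look like? For the bonds and atoms we now read, charges are IAO charges and bond orders are Wiberg bond orders in the IAO basis, at B3LYP-D3(BJ)/def2-SVP. The transition state is early in both paths. We take path 1 now: C4-C1 stands at 26% of its change in bond order at the transition state of path 1, and C7-C5 stands at 24% of its change in bond order. At the transition state of path 1, C4-C1 and C7-C5 are about equally far along. Path 2 comes next: C4-C5 stands at 24% of its change in bond order at the transition state of path 2, and C7-C1 stands at 26% of its change in bond order. Likewise, C7-C1 and C4-C5 are about equally far along at the transition state of path 2.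

Now we look at the ylide carbons, and here the two paths are about the same in the charge on C4 and the charge on C7, all at the transition state. Then we move to the alkene carbons. Path 1 shows -0.29 e on C1 at the transition state of path 1, beside -0.01 e on C5. Path 2 shows -0.33 e on C1 at the transition state of path 2, beside 0.02 e on C5.

The pair of barriers has a second reading in the calculation: the barrier in electronic energy above the separated molecules at B3LYP-D3(BJ)/def2-SVP in the gas phase on path 1, 6.6 kcal/mol, is higher than that on path 2, 4.5 kcal/mol. Finally we come to the products, where the reaction energy in electronic energy between the separate, relaxed molecules of the two sides at ωB97M-V/def2-TZVP//B3LYP-D3(BJ)/def2-SVP in the gas phase on path 1, -76.4 kcal/mol, is lower than that on path 2, -75.1 kcal/mol.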